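`C[Si](C)(C)C[C:4]1=[CH:1][O:3][C@@H:6]1C`

On the reactant as drawn, C4 carries a trimethylsilylmethyl group, C6 carries a methyl group and one hydrogen, and C1 carries one hydrogen, while O3 links C1 to C6. The reactant holds a four-membered ring of three carbons and one oxygen. The reaction as drawn is `C[Si](C)(C)C[C:4]1=[CH:1][O:3][C@@H:6]1C>>C[Si](C)(C)C/[C:4](=[CH:6]\C)[CH:1]=[O:3]`. As drawn, from left to right, this step is a four-electron ring opening of a 2H-oxete. O3-C6 breaks. C1-C4 drops to a single bond, C4-C6 rises to a double bond, and O3-C1 rises to a double bond. The trimethylsilylmethyl group stays on C4 and the methyl group stays on C6.

How high is the saddle point between these two structures? What becomes of that number when the kind of energy, the level of theory or the medium changes?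

Throughout, energies are given in electronic energy at ωB97M-V/def2-TZVP//B3LYP-D3(BJ)/def2-SVP in the gas phase, unless something else is named, and a barrier is counted from the reactant at its lowest located minimum. For this ring opening the calculation finds a barrier in electronic energy above the reactant at its lowest located minimum at ωB97M-V/def2-TZVP//B3LYP-D3(BJ)/def2-SVP in the gas phase that comes to 28.0 kcal/mol.

Zero-point energy is the vibrational energy that a structure keeps even in its vibrational ground state. Including it for both structures leaves a barrier in electronic energy with zero-point energy above the reactant at its lowest located minimum at ωB97M-V/def2-TZVP//B3LYP-D3(BJ)/def2-SVP in the gas phase that comes to 26.2 kcal/mol. The next kind of energy brings a barrier in enthalpy above the reactant at its lowest located minimum at ωB97M-V/def2-TZVP//B3LYP-D3(BJ)/def2-SVP in the gas phase that comes to 26.3 kcal/mol. Passing on to the harmonic treatment yields a barrier in free energy (harmonic, 1 atm) above the reactant at its lowest located minimum at ωB97M-V/def2-TZVP//B3LYP-D3(BJ)/def2-SVP in the gas phase that comes to 26.4 kcal/mol. The treatment of the low modes then gives a barrier in free energy (low modes after Grimme, 1 atm) above the reactant at its lowest located minimum at ωB97M-V/def2-TZVP//B3LYP-D3(BJ)/def2-SVP in the gas phase that comes to 26.3 kcal/mol. A change of standard state gives a barrier in free energy (low modes after Grimme, 1 M) above the reactant at its lowest located minimum at ωB97M-V/def2-TZVP//B3LYP-D3(BJ)/def2-SVP in the gas phase that comes to 26.3 kcal/mol.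

What happens when the structures stay as they are and only the method of the energy evaluation changes? With the saddle point and the minima on both sides kept as optimised at B3LYP-D3(BJ)/def2-SVP, the barrier in electronic energy above the reactant at its lowest located minimum in the gas phase comes to 25.0 kcal/mol at B3LYP-D3(BJ)/def2-SVP, 31.3 kcal/mol at M06-2X/6-31G(d), 27.5 kcal/mol at PBE0-D3(BJ)/def2-TZVP, 28.2 kcal/mol at ωB97X-D/def2-TZVP and 28.0 kcal/mol at ωB97M-V/def2-TZVP.

Continuum models of a surrounding medium come last. Going from the gas phase to a conductor-like polarizable continuum model of acetonitrile at B3LYP-D3(BJ)/def2-SVP, in electronic energy, lowers the barrier, counted from the reactant at its lowest located minimum, by 1.3 kcal/mol. Going from the gas phase to a conductor-like polarizable continuum model of toluene at B3LYP-D3(BJ)/def2-SVP, in electronic energy, moves the barrier, counted from the reactant at its lowest located minimum, by 0.7 kcal/mol, which counts as about the same.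

Where does the step lead? It ends at the open-chain product `C/C=C(/C=O)C[Si](C)(C)C`. The step has a reaction energy in electronic energy between the minima at the two ends of the path at B3LYP-D3(BJ)/def2-SVP in the gas phase that comes to -28.1 kcal/mol. The ring opening has a reaction energy in electronic energy between the minima at the two ends of the path at ωB97M-V/def2-TZVP//B3LYP-D3(BJ)/def2-SVP in the gas phase that comes to -24.2 kcal/mol.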